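Acetoxymethyl member: `CC(=O)OC[N+:5]([BH-:9](C)C)=[C:8](C)C>>CC(=O)OC[N:5]([B:9](C)C)[CH:8](C)C`

Methoxymethyl member: `COC[N+:5]([BH-:9](C)C)=[C:8](C)C>>COC[N:5]([B:9](C)C)[CH:8](C)C`

The two reactions shown share their class: either one, taken from left to right as drawn, is a hydride shift from boron to carbon in the Lewis adduct of a borane and an imine.

Same in both reactions: the reacting core, its labels, and one molecule on each side of the arrow. Notes on the core, then, once for both members. On the left, N5 carries a formal plus charge, has a double bond to C8, and is bonded to B9, which carries a formal minus charge. B9 holds H9 and two methyl groups; C8 holds two methyl groups. On the right stands a neutral molecule with no formal charges, and C8 now has four single bonds. The right-hand side has a bond that the left-hand side lacks: C8-H9 forms. B9-H9 breaks, leaving B9 with three bonds. C8-N5 drops to a single bond.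

The one group that is changed is the group on N5: acetoxymethyl in the acetoxymethyl member, methoxymethyl in the methoxymethyl member. On both sides of each reaction, its methylene carbon is bonded directly to N5, an atom whose bonds change, and that methylene carries an oxygen. The two groups part past that oxygen: an acetyl group in one, a methyl group in the other. The atoms that tell the members apart start three bonds out from N5.

Lower means further towards the negative; at 1.0 kcal/mol or less apart, two reaction energies are too close to call; both reaction energies are defined alike: the difference between the reactant and the product, each at its lowest located minimum, with the left-hand side subtracted; the same structures, those optimised at B3LYP-D3(BJ)/def2-SVP, are used at both levels; what is compared throughout is the electronic reaction energy in the gas phase.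

At B3LYP/def2-SVP the acetoxymethyl member shows a reaction energy of -34.1 kcal/mol, the methoxymethyl member one of -31.7 kcal/mol: the acetoxymethyl member is lower in reaction energy by 2.4 kcal/mol.

At B3LYP-D3(BJ)/def2-SVP, -32.4 kcal/mol is computed as the reaction energy of the acetoxymethyl member, -31.7 kcal/mol as that of the methoxymethyl member; with a difference of 0.7 kcal/mol no lower member is named.

Subtracting the acetoxymethyl member's reaction energy from the methoxymethyl member's gives the energy of a formal exchange: the methoxymethyl member's reaction forwards, the acetoxymethyl member's backwards.

Putting B3LYP-D3(BJ)/def2-SVP in place of B3LYP/def2-SVP shifts the acetoxymethyl member's reaction energy by +1.7 kcal/mol and the methoxymethyl member's by 0.0 kcal/mol: the difference goes from +2.4 kcal/mol to +0.7 kcal/mol, a change of 1.7 kcal/mol.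

The count for this class covers 115 pairs built from 80 reactions: the median shift of a reaction energy is 0.4 kcal/mol in size, the median change of a difference 0.3 kcal/mol; eight in ten differences change by 0.6 kcal/mol or less; a lower member can be named at B3LYP/def2-SVP in 78 pairs: at B3LYP-D3(BJ)/def2-SVP the same member is lower in 73, the other in none, and the call is too close in 5; this pair was itself counted.

In the case of one more pair from this class, the difference at B3LYP-D3(BJ)/def2-SVP can be put equal to the one at B3LYP/def2-SVP, a rule that is off by 0.6 kcal/mol or less eight times out of ten; the ranking is kept in 73 of 78 ranked pairs; the 0.3 kcal/mol of a difference compares with 0.4 kcal/mol for a reaction energy on its own: larger, though not double; what is measured is the change of level, not the error of either level.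

Carried over unchanged, this pair's difference would be off by 1.7 kcal/mol, outside the 0.6 kcal/mol allowed; at B3LYP/def2-SVP the lower reaction energy belongs to the acetoxymethyl member; at B3LYP-D3(BJ)/def2-SVP the call is too close.

How often such an estimate holds was counted on some computed cases of the class; for further cases it may hold less often.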